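`C[CH:7]([C:5](=O)ON[CH:3]=[O:8])[NH2:6]`

Which bonds have to be made and broken among C7, C5, C3, O8, N6 and H6 is read from the reaction as drawn: `C[CH:7]([C:5](=O)ON[CH:3]=[O:8])[NH2:6]>>[H]/[N:6]=[CH:7]\C.O=[C:5]1ON[CH:3]1[OH:8]`. The bonds that change in this step: a carbon-carbon bond forms, a hydrogen-oxygen bond forms, a carbon-carbon bond breaks, a hydrogen-nitrogen bond breaks, a carbon-nitrogen single bond becomes a double bond and a carbon-oxygen double bond becomes a single bond; the members of its class, steps that start from one molecule, drawn from a public data set and recomputed here, share this pattern. For the class it counts which bonds change and which of them share an atom, nothing else in the molecule; no member has more than 10 non-hydrogen atoms.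

The reactant, `C[CH:7]([NH2:6])[C:5](=O)ON[CH:3]=[O:8]`, is a single open chain. C7 carries a methyl group, a hydrogen and the amino nitrogen N6, one of whose two hydrogens is H6, and C7 is bonded to the carbonyl carbon C5. Besides its carbonyl oxygen, C5 bears a single-bonded oxygen. That oxygen leads to an unlabelled nitrogen with one hydrogen and a formyl group, whose carbon C3 holds a hydrogen and the double-bonded oxygen O8. C7-C5 breaks and C5-C3 forms; N6-H6 breaks and O8-H6 forms. C7-N6 rises to a double bond and C3-O8 drops to a single bond. The reacting atoms form a ring of six atoms at the saddle point. One molecule gives two: `[H]/[N:6]=[CH:7]\C` is an imine, with a methyl group and a hydrogen on C7 and one hydrogen on N6. The other product, `O=[C:5]1ON[CH:3]1[OH:8]`, holds a new four-membered ring of C5, the chain oxygen, the chain nitrogen and C3, and C3 now bears a hydroxyl group made of O8 and the former H6.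

Geometries from B3LYP-D3(BJ)/def2-SVP; on them electronic energies in the gas phase, barriers from the minimum at the reactant end of the path. Between B3LYP/def2-SVP and B3LYP-D3(BJ)/def2-SVP this step's barrier moves by -1.3 kcal/mol: from 61.3 kcal/mol to 60.0 kcal/mol. For that change the class's median is -0.8 kcal/mol over 60 steps computed alike; eight of ten lie between -2.0 kcal/mol and +0.3 kcal/mol; this step lies inside that span. A median move of -0.8 kcal/mol is less than the scatter around it: the allowance counts for more than the median; the barrier at B3LYP-D3(BJ)/def2-SVP of a next step computed alike is estimated by its barrier at B3LYP/def2-SVP with the class's median added, give or take 1.2 kcal/mol: it held in eight of ten or more of these steps. If nothing is added, this step's barrier at B3LYP/def2-SVP is 1.3 kcal/mol off the one at B3LYP-D3(BJ)/def2-SVP; the sum with the median, 60.5 kcal/mol, is 0.5 kcal/mol off, within the allowance. The 60 steps counted include this step.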